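Start with what hangs on the reacting atoms in `COC(=O)[C:6](/[CH:9]=[N:1]/c1ccccc1F)=[N+:2]=[N-:8]`: C6 carries a methyl ester, the diazo unit through N2, and the imine carbon C9. C9 carries one hydrogen. N1 carries a phenyl ring with a single fluorine on the ring carbon next to the point of attachment. With labels, the whole step is `COC(=O)[C:6](/[CH:9]=[N:1]/c1ccccc1F)=[N+:2]=[N-:8]>>COC(=O)[c:6]1[cH:9][n:1](-c2ccccc2F)[n:8][n:2]1`. As drawn, from left to right, this step is a ring closure of an alpha-diazoimine to a 1,2,3-triazole.

One molecule in, one molecule out, and every atom stays, so the product is an isomer of the reactant. Reading along the open chain as drawn: N1 is double-bonded to C9, C9 is single-bonded to C6, C6 is double-bonded to N2, and N2 is double-bonded to N8. N2 carries a formal positive charge and N8 a formal negative charge. The two ends of this five-atom chain are N1 and N8, with no bond between them in the reactant.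

N1-N8 forms, and this is the one new bond: it closes the chain on itself. Nothing breaks. N1-C9 drops to a single bond. C9-C6 gains double-bond character. C6-N2 drops to a single bond. N2-N8 stays between the same two atoms and ends up inside the ring.

What is new in `COC(=O)[c:6]1[cH:9][n:1](-c2ccccc2F)[n:8][n:2]1` is a five-membered ring of three nitrogens and two carbons, with no formal charges left. N1 now bears three neighbours: C9, N8 and the fluorophenyl ring. The ester group and the fluorine stand outside the new ring.

Electronic energies in the gas phase, barriers from the reactant at its lowest located minimum; both levels on geometries from B3LYP-D3(BJ)/def2-SVP. -2.3 kcal/mol: by so much this step's barrier moves from M06-2X/def2-TZVP, 11.4 kcal/mol, to ωB97M-V/def2-TZVP, 9.1 kcal/mol. Its class, 64 steps computed alike, has a median of -2.4 kcal/mol for that change, with eight of ten from -3.0 kcal/mol to -1.9 kcal/mol: this step lies inside that span. Add the class's median to a barrier at M06-2X/def2-TZVP: in eight of ten or more of these steps the sum lay within 0.6 kcal/mol of the barrier at ωB97M-V/def2-TZVP; on a next step of the class allow for as much. Tried on this step: 9.0 kcal/mol expected, 9.1 kcal/mol found at ωB97M-V/def2-TZVP: off by 0.1 kcal/mol, inside the allowance.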